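`COc1ccc(C(=O)c2cc(SC)n[c:1]([Br:4])c2)cc1.[Cu:3]<-1(<-[n]2c(-c3[n]1ccc(C(C)(C)C)c3)cc(C(C)(C)C)cc2)[O:2]C`

On both sides of the step the ketone bridge, the methoxy group and the methylthio group of the organic partner come through unchanged, and O2 remains attached to Cu3, as does the chelating ligand. The step, which takes an aryl bromide and a copper methoxide complex to a copper aryl bromide species, is `COc1ccc(C(=O)c2cc(SC)n[c:1]([Br:4])c2)cc1.[Cu:3]<-1(<-[n]2c(-c3[n]1ccc(C(C)(C)C)c3)cc(C(C)(C)C)cc2)[O:2]C>>[Cu:3]<-1([Br:4])([O:2]C)([c:1]2nc(cc(C(c3ccc(cc3)OC)=O)c2)SC)<-[n]2c(cc(cc2)C(C)(C)C)-c2cc(C(C)(C)C)cc[n]21`. The source of the structures and energies is OrbMol v2, a neural network potential. At the start Cu3 carries di-tert-butylbipyridine and methoxide. What happens here is an oxidative addition of an aryl halide to a neutral copper complex. As drawn, Cu3-C1 and Cu3-Br4 form, and C1-Br4 breaks. The moving atoms sit at one carbon of the nitrogen-containing aromatic ring: C1 carries Br4 and is bonded to the ring nitrogen, and that nitrogen also links to the ring carbon bearing the methylthio group. In the drawn product Cu3 carries the chelate, O2, C1 and Br4. The drawing leaves several matters open. How are the partners arranged before the step begins? At the start the two drawn molecules make up one complex. At the start the aryl halide lies beside the complex and is not bound to Cu3, so the barrier holds its whole approach. Which spin state does the complex take? The complex was computed as a singlet throughout. Does the chelate keep both nitrogens firmly on Cu3 to the end? At the end one nitrogen of the chelating ligand is held only loosely by Cu3. How far has the breaking bond stretched when the new bonds appear? C1-Br4 goes from 1.91 Å through 2.24 Å at the saddle point to 2.92 Å. What distances and angles describe the new bonds around copper? Cu3-C1 moves from 2.02 Å in the transition structure to 1.89 Å at the end. Cu3-Br4 is 2.37 Å at the saddle point and 2.32 Å at the end. At the transition state the angle C1-Cu3-Br4 is 61°, at the end 87°. The angle O2-Cu3-C1 is 91° in the transition state and 83° at the end. Cu3-O2 goes from 1.93 Å in the transition state to 1.86 Å at the end. OrbMol v2 was fitted to ωB97M-V/def2-TZVPD, and a small network taught at that level on like steps corrected the electronic energies. What energy does the path demand? Gas-phase electronic energy is meant, measured from the starting minimum. The forward step requires a climb of 18.6 kcal/mol to the saddle point. The start is one located arrangement of the partners, in one conformer, which need not be the lowest. The second minimum sits 14.4 kcal/mol above the first, and the profile holds 4.2 kcal/mol for the reverse step.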